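`N#CC[N:1]=[N+:4]=[N-:2].CCO[C:3](C)=[CH2:5]>>CCO[C@@:3]1(C)[N:2]=[N:4][N:1](CC#N)[CH2:5]1`

`N#CC[N:1]=[N+:4]=[N-:2].C[C:3](C)=[CH2:5]>>C[C:3]1(C)[N:2]=[N:4][N:1](CC#N)[CH2:5]1`

The two reactions drawn here belong to one class: read from left to right, each is a 1,3-dipolar cycloaddition of an azide to an alkene.

In both reactions the azide is the same molecule, cyanomethyl azide: a chain of three nitrogens, N1, N4 and N2, with the formal positive charge on the central N4 and the formal negative charge on the terminal N2. N1 carries a methylene group that bears the cyano group. The alkene in both reactions has a terminal methylene carbon, C5, double-bonded to C3, and C3 carries one methyl group in each case. Two new bonds form in each reaction: N1-C5 and N2-C3. C5-C3 drops to a single bond, and N1-N4 drops to a single bond; in the drawing, no bond breaks outright. The one group that is changed sits on C3, an atom that takes on a new bond. The ethoxy member has an ethoxy group there, joined through its oxygen, and its alkene is an enol ether. The methyl member has another methyl group there, and its alkene is isobutene. Each product is a five-membered triazoline ring of N1, N4, N2, C3 and C5, with a double bond between N2 and N4 and no formal charges. The cyanomethyl group stays on N1. In the ethoxy member's product C3 is a stereocentre, drawn as one enantiomer.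

One set of geometries, from B3LYP-D3(BJ)/def2-SVP, serves both kinds of energy, and the harmonic frequencies come from there too; the two barriers have the same kind of zero: the separated molecules; all barriers here come from one level, B3LYP-D3(BJ)/def2-SVP, in the gas phase; two barriers that lie 1.0 kcal/mol or less apart count as too close to call; a free energy here means 298.15 K and an ideal gas at 1 atm for every molecule; the free energy, unlike the electronic energy, counts that two separate molecules give up free motion to reach one saddle point.

The ethoxy member comes to a barrier of 16.2 kcal/mol in electronic energy, the methyl member to one of 13.2 kcal/mol; between the two lies a gap of 3.0 kcal/mol, the methyl member being the lower.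

For the ethoxy member the barrier in free energy is 30.0 kcal/mol, for the methyl member it is 26.5 kcal/mol; the gap is 3.5 kcal/mol, and the lower barrier is the methyl member's.

The change from electronic energy to free energy moves the ethoxy member's barrier by +13.8 kcal/mol and the methyl member's by +13.3 kcal/mol; taken as the methyl member's barrier less the ethoxy member's, the gap is -3.0 kcal/mol in electronic energy and -3.5 kcal/mol in free energy, a move of 0.5 kcal/mol.

With 490 pairs of 505 reactions of this class counted, the same change of the kind of energy moves a barrier by 13.8 kcal/mol in the median and a pair's gap by 0.5 kcal/mol, sizes without sign; eight of ten gaps move by 1.0 kcal/mol or less; where the gap is called in electronic energy, in 278 pairs, the order holds in free energy in 222, turns in none and is too close to call in 56; this pair is one of those counted.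

For a further pair of this class, the gap in electronic energy carries over to free energy as it is, within 1.0 kcal/mol in eight cases of ten; a single barrier is another matter: its median move, 13.8 kcal/mol, is at least twice the gap's, 0.5 kcal/mol; these numbers are on the change of the kind of energy alone, not on how true the harmonic treatment is.

This pair's gap moves by 0.5 kcal/mol, within the allowance of 1.0 kcal/mol; the methyl member has the lower barrier in electronic energy and in free energy alike: the order holds.

How often such an estimate holds was counted on some computed cases of the class; for further cases it may hold less often.

Outside that comparison, on the same geometries, the more reliable ωB97M-V/def2-TZVP gives electronic barriers of 23.3 kcal/mol for the ethoxy member and 19.4 kcal/mol for the methyl member.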